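Look at the two reactants as drawn before you think about any energy. In the bromo member the five-membered ring `Br[c:4]1[cH:3][cH:2]o[cH:9]1` meets the nitroalkene `C/[CH:5]=[CH:8]/[N+](=O)[O-]`, and the whole change reads `Br[c:4]1[cH:3][cH:2]o[cH:9]1.C/[CH:5]=[CH:8]/[N+](=O)[O-]>>C[C@@H:5]1[C@@H:2]2O[C@@H:9]([C:4](Br)=[CH:3]2)[C@H:8]1[N+](=O)[O-]`. C2 and C9 are the ring carbons on either side of the oxygen. C5 carries the methyl group and C8 carries the nitro group. Two bonds form: C2-C5 forms, and C9-C8 forms. In the cyano member the ring partner is `N#C[c:4]1[cH:3][cH:2]o[cH:9]1`, and nothing else is altered.

Where does the varied group sit? It sits on C4, an atom that receives no new bond itself. C4 is joined directly to C9 and lies across the ring from C2.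

What would you expect from that alone? The forecaster reasoned that the ring would have to hand electron density to the nitroalkene on the way to the saddle point. It reasoned that a cyano group would pull density out of the ring and would deplete the neighbouring C9 in particular. The forecaster thought that the cyano group would also give up part of its conjugation with the ring as C9 changes. Bromine, it reasoned, would pull more weakly, since its lone pairs could give something back. The forecaster expected the bromo member to have the lower barrier, with a gap between the two that it also put a figure on.

A word on conventions: the level is ωB97M-V/def2-TZVP//B3LYP-D3(BJ)/def2-SVP in the gas phase and the energies are given in electronic energy, unless something else is named; a barrier is counted from the separated molecules. On the order of the two members, the blind forecast that the bromo member would have the lower barrier holds: the barrier in electronic energy above the separated molecules at ωB97M-V/def2-TZVP//B3LYP-D3(BJ)/def2-SVP in the gas phase for the bromo member, 18.4 kcal/mol, is lower than that for the cyano member, 21.3 kcal/mol. As to the size of the difference, the blind forecast of 2.0 kcal/mol for the gap by which the bromo member would lie below the other, both barriers taken in electronic energy above the separated molecules at ωB97M-V/def2-TZVP//B3LYP-D3(BJ)/def2-SVP in the gas phase, came out 0.9 kcal/mol too small, which counts as a hit. From one member to the other, the barrier in electronic energy above the separated molecules at ωB97M-V/def2-TZVP//B3LYP-D3(BJ)/def2-SVP in the gas phase of the cyano member lies 2.9 kcal/mol above that of the bromo member.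

Now go to the two transition states; each has its reacting atoms in a ring of six and is endo. The group stands next to C9. The bond to ask about at once is C9-C8. In the optimised structures, C9-C8 at the transition state of the cyano member, 2.20 Å, is shorter than that bond at the transition state of the bromo member, 2.31 Å. How far has that bond come? Note that the bond orders are of Wiberg's kind, in the IAO basis, at B3LYP-D3(BJ)/def2-SVP. On that scale, the share of its change in bond order that C9-C8 has made at the transition state of the bromo member, 34%, is smaller than that at the transition state of the cyano member, 41%.

Then turn to C2-C5, on the other side of the ring from the varied group. Here C2-C5 at the transition state of the bromo member, 1.96 Å, is shorter than that bond at the transition state of the cyano member, 2.02 Å, and the share of its change in bond order that C2-C5 has made at the transition state of the bromo member, 55%, and that at the transition state of the cyano member, 52%, are about the same.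

Where does each step end? The calculation finds that the reaction energy in electronic energy between the separate, relaxed molecules of the two sides at ωB97M-V/def2-TZVP//B3LYP-D3(BJ)/def2-SVP in the gas phase for the cyano member, -12.3 kcal/mol, is higher than that for the bromo member, -15.6 kcal/mol.

And the C9-C8 distance beside the barrier?

In this pair the lower barrier in electronic energy above the separated molecules at ωB97M-V/def2-TZVP//B3LYP-D3(BJ)/def2-SVP in the gas phase goes with the longer C9-C8 distance at the transition state.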